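A diazo group and a ketone stand side by side here, and the ketone's other neighbour is a methylene group carrying an oxazole ring: `O=[C:1]([CH:9]=[N+:4]=[N-:2])[CH2:6]c1ncco1>>[N:2]#[N:4].O=[C:1]=[CH:9][CH2:6]c1ncco1`. The step drawn here, read from left to right, is a Wolff rearrangement.

Take the reacting atoms one at a time. C1 is the ketone carbon: it carries the oxygen and has two carbon neighbours, C9 and C6. C9 is the diazo carbon. It carries one hydrogen, is single-bonded to C1 and double-bonded to N4. N4 holds the formal positive charge and N2, at the end of the chain, the formal negative charge, with a double bond between them as drawn. C6 is a methylene carbon with two hydrogens. Its remaining bond goes to a carbon of the five-membered oxazole ring, the ring carbon that lies between the ring oxygen and the ring nitrogen. The other two ring carbons carry one hydrogen each.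

Two bonds break in this step and one forms. C9-N4 breaks, which frees N4 and N2 as a separate molecule, `N#N`, with a triple bond between the two nitrogens. C6-C1 breaks and C6-C9 forms, so the methylene carbon is bound to the former diazo carbon in place of the ketone carbon. C1-C9 rises to a double bond. No bond of the oxazole ring changes. What is new in `O=[C:1]=[CH:9][CH2:6]c1ncco1` is the ketene unit: C1 now bears just the oxygen and C9, with a double bond to each, and C9 bears its hydrogen and C6. Both product molecules are drawn without formal charges.

B3LYP-D3(BJ)/def2-SVP for energies, geometries and harmonic frequencies alike, an ideal gas at 298.15 K and 1 atm; in this class one molecule passes through the saddle point, and barriers count from the reactant at its lowest located minimum. Added here are the changes in zero-point energy and thermal enthalpy and the entropy term, which is minus the temperature times the change in entropy. 45.8 kcal/mol in electronic energy, 40.3 kcal/mol in free energy: a correction of -5.5 kcal/mol. The entropy term alone comes to -2.5 kcal/mol: a single molecule keeps its translation and nearly all its rotation on the way to the saddle point. 104 reactions of the class are counted: their median correction is -4.9 kcal/mol, and four of five run from -5.6 kcal/mol to -3.6 kcal/mol; here it lies inside that range. Among these reactions a correction of -4.9 kcal/mol brought the electronic barrier to the one in free energy, within a margin of 1.3 kcal/mol, in at least four cases in five. 45.8 kcal/mol less 4.9 kcal/mol leaves 40.9 kcal/mol; computed: 40.3 kcal/mol; the gap, 0.6 kcal/mol, lies inside the margin. On the same geometries the more reliable ωB97M-V/def2-TZVP gives this step an electronic barrier of 35.4 kcal/mol.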